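`C/[N+:9]([CH2-:6])=[CH:7]/C#N.C[CH:3]=[CH2:1]>>C[N:9]1[CH2:6][CH2:1][C@H:3](C)[C@@H:7]1C#N`

`C/[N+:9]([CH2-:6])=[CH:7]/C#N.CC(=O)N[CH:3]=[CH2:1]>>CC(=O)N[C@H:3]1[C@@H:7](C#N)[N:9](C)[CH2:6][CH2:1]1`

Taken from left to right as drawn, the one reaction is a 1,3-dipolar cycloaddition of an azomethine ylide to an alkene and so is the other.

Both reactions start from the same ylide, `C/[N+:9]([CH2-:6])=[CH:7]/C#N`, in which N9 carries a formal positive charge and a methyl group. N9 is joined to the methylene end C6, which has the formal negative charge, and by a double bond to C7, which bears the cyano group. The second molecule on the left-hand side is `C[CH:3]=[CH2:1]` in the methyl member and `CC(=O)N[CH:3]=[CH2:1]` in the acetamido member; in each, C3 is double-bonded to the terminal methylene carbon C1. The right-hand side of each reaction is one molecule without formal charges, with a five-membered ring of N9, C6, C1, C3 and C7: `C[N:9]1[CH2:6][CH2:1][C@H:3](C)[C@@H:7]1C#N` for the methyl member and `CC(=O)N[C@H:3]1[C@@H:7](C#N)[N:9](C)[CH2:6][CH2:1]1` for the acetamido member. The right-hand side has two bonds that the left-hand side lacks: C7-C3 forms and C6-C1 forms. C3-C1 drops to a single bond, and the carbon-nitrogen double bond of the ylide is a single bond in the ring. No pair of bonded atoms comes apart. The one changed group stands on C3: a methyl group in the methyl member, and an acetamido group, attached through its nitrogen, in the acetamido member. On both sides of each reaction it sits directly on C3, an atom whose bonds change.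

Right-hand side less left-hand side, taken between the separate, relaxed molecules of the two sides: that is either member's reaction energy; what is compared throughout is the electronic reaction energy in the gas phase; structures are not part of the comparison: reactants and products are those optimised at B3LYP-D3(BJ)/def2-SVP for both levels; lower means more negative or less positive, and a lower member is named only where the two differ by more than 1.0 kcal/mol. At B3LYP-D3(BJ)/def2-SVP, -56.7 kcal/mol is computed as the reaction energy of the methyl member, -55.1 kcal/mol as that of the acetamido member; the methyl member's reaction energy is the lower of the two, by 1.6 kcal/mol. At ωB97M-V/def2-TZVP the reaction energy of the methyl member is -62.6 kcal/mol and that of the acetamido member -62.8 kcal/mol; neither is named as the lower, since 0.2 kcal/mol is too close to call. The difference, the acetamido member's reaction energy less the methyl member's, is itself a reaction energy: that of a formal exchange, the acetamido member's reaction run forwards and the methyl member's run backwards. From B3LYP-D3(BJ)/def2-SVP to ωB97M-V/def2-TZVP, -5.9 kcal/mol is the shift of the methyl member's reaction energy and -7.7 kcal/mol that of the acetamido member's: the difference goes from +1.6 kcal/mol to -0.2 kcal/mol, a change of 1.8 kcal/mol. For 381 pairs from 354 reactions of the class, 0.6 kcal/mol is the median size of a difference's change, 6.8 kcal/mol that of a reaction energy's shift; in eight pairs out of ten the change is 1.3 kcal/mol or less; ranking is possible at B3LYP-D3(BJ)/def2-SVP for 298 pairs: at ωB97M-V/def2-TZVP the ranking comes out the same in 265, opposite in 1, too close to call in 32; this pair was itself counted. Looking ahead to the next pair of this class, take the difference at ωB97M-V/def2-TZVP to be its value at B3LYP-D3(BJ)/def2-SVP: within 1.3 kcal/mol of that value eight times out of ten; in 265 of the 298 ranked pairs the lower member stays the same; for a single reaction energy the median shift is 6.8 kcal/mol, two times the difference's 0.6 kcal/mol or more; whether either level is right in itself, these counts do not say. Held against that rule, this pair's difference changes by 1.8 kcal/mol, outside the rule's 1.3 kcal/mol; the ranking that can be given at B3LYP-D3(BJ)/def2-SVP, with the methyl member lower, is too close to call at ωB97M-V/def2-TZVP.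

How often such an estimate holds was counted on some computed cases of the class; for further cases it may hold less often.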